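`C[CH:3](C)/[C:2]([C-:6]=[NH2+:1])=[N:4]/N`

A: Start with the bonds. One bond has to be made, C3-C6, and one has to be broken, C3-C2. The reactant is `C[CH:3](C)/[C:2]([C-:6]=[NH2+:1])=[N:4]/N` and the product is `C[CH:3](C)[C:6](=[C:2]=[N:4]N)[NH2:1]`.

B: C3 is the carbon of the isopropyl group that bears the two methyl groups?

A: Yes. In the reactant it is bonded to C2, the carbon that is doubly bonded to N4. C2 also carries C6, which is drawn with a negative charge and a double bond to the positively charged N1. In the product the isopropyl group stands on C6, next to an amino group.

B: So the group moves to the neighbouring carbon. What happens to the atoms around it, as drawn?

A: C6-N1 drops to a single bond. C6-C2 rises to a double bond. C2 ends up with double bonds on both sides and with no substituent of its own.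

B: And the shape at the saddle point?

A: C3, C2 and C6 form a ring of three atoms there, and N1 and N4 stand outside it.

B: Then my questions. Where do C3, C2 and C6 stand at the reactant end of the stretch? Where on the path does the transition state lie? How high is it? And does the path have an intermediate stop?

A: Two conventions are needed for that. For the energies, energies are given in electronic energy at B3LYP-D3(BJ)/def2-SVP in the gas phase, unless something else is named, and a barrier is counted from the minimum at the reactant end of the path. For the bonds, the bond orders are of Wiberg's kind, in the IAO basis.

B: Begin at the reactant end, with the isopropyl carbon and its two partners.

A: 1% into the stretch of the path in which the bonds change, the electronic energy at B3LYP-D3(BJ)/def2-SVP in the gas phase stands at 20.4 kcal/mol above the minimum at the reactant end of the path; C3-C6 is 2.35 Å long (bond order 0.05), C3-C2 is 1.59 Å long (0.90).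

B: Now the top. Where is it?

A: In the calculation the transition state comes at 48% of the stretch of the path in which the bonds change, and judged by how far the bond changes have come, the transition state is central.

B: How are the two bonds of C3 placed along the stretch?

A: C3-C2 is half changed at 42% of the stretch of the path in which the bonds change, and C3-C6 is half changed at 55% of that stretch.

B: Is there a resting place anywhere between the ends?

A: As computed, the path runs in one stage.

B: Then the height.

A: The path's own top corresponds to a barrier in electronic energy above the minimum at the reactant end of the path at B3LYP-D3(BJ)/def2-SVP in the gas phase that comes to 45.9 kcal/mol. A single-point energy on the same geometries yields a barrier in electronic energy above the minimum at the reactant end of the path at ωB97M-V/def2-TZVP//B3LYP-D3(BJ)/def2-SVP in the gas phase that comes to 44.0 kcal/mol.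

B: Last, the product end. Look again at C3 and at the two carbons between which it has moved.

A: 99% into the stretch of the path in which the bonds change, the electronic energy at B3LYP-D3(BJ)/def2-SVP in the gas phase stands at 13.4 kcal/mol above the minimum at the reactant end of the path; C3-C6 is 1.58 Å long (bond order 0.90), C3-C2 is 2.26 Å long (0.04).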